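`O=[S@@:2]1[CH2:9][CH:6]=[CH:3][CH2:7][O:8]1>>O=[S:2]=[O:8].[CH2:9]=[CH:6][CH:3]=[CH2:7]`

`O=[S@:2]1[CH2:9][C:6](c2ccoc2)=[CH:3][CH2:7][O:8]1>>O=[S:2]=[O:8].c1cc([C:6](=[CH2:9])[CH:3]=[CH2:7])co1`

The two reactions shown share their class: either one, taken from left to right as drawn, is a retro-hetero-Diels-Alder loss of sulfur dioxide from a sultine to a diene.

The single change between the two structures is the group on C6: a hydrogen atom in the hydrogen member, a 3-furyl group in the 3-furyl member, attached to C6 through a ring carbon of the furan. The left-hand side of each reaction holds one molecule, a six-membered ring running S2, C9, C6, C3, C7, O8, with a double bond between C6 and C3 and a second oxygen atom doubly bonded to S2. The right-hand side holds two molecules: sulfur dioxide, which contains S2 and O8, and a diene with the carbon chain C9, C6, C3, C7. In both members, C9-S2 and C7-O8 break, and the ring is gone. O8-S2 rises to a double bond, C9-C6 and C3-C7 each rise to a double bond, and C6-C3 drops to a single bond. The 3-furyl group stands directly on C6, an atom whose bonds change, on both sides. On the left, C6 is next to C9, the carbon that bears the bond to S2, and C3 lies between C6 and C7. On the right, C6 is an inner carbon of the diene, next to the terminal C9.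

Neither the kind of energy nor the level changes: each number is an electronic reaction energy at B3LYP-D3(BJ)/def2-SVP; reaction energies are ranked with their signs, the more negative being the lower, and not ranked at 1.0 kcal/mol or less apart; the same structures, those optimised in the gas phase, are used in both media; one definition serves both members: right-hand side less left-hand side, taken between the separate, relaxed molecules of the two sides.

In the gas phase, 14.4 kcal/mol is computed as the reaction energy of the hydrogen member, 17.4 kcal/mol as that of the 3-furyl member, so that the hydrogen member lies 3.0 kcal/mol lower.

The reaction energies in a conductor-like polarizable continuum model of acetonitrile are 15.5 kcal/mol (the hydrogen member) and 19.2 kcal/mol (the 3-furyl member); the difference comes to 3.7 kcal/mol, and the lower value belongs to the hydrogen member.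

On paper, the 3-furyl member's reaction forwards and the hydrogen member's backwards add up to an exchange, whose energy is the 3-furyl member's reaction energy less the hydrogen member's.

Putting the conductor-like model of acetonitrile in place of the gas phase shifts the hydrogen member's reaction energy by +1.1 kcal/mol and the 3-furyl member's by +1.8 kcal/mol; with its sign, the difference is +3.0 kcal/mol before and +3.7 kcal/mol after the change, 0.7 kcal/mol apart.

For 240 pairs from 221 reactions of the class, this change of medium shifts a reaction energy by 0.6 kcal/mol and the difference within a pair by 0.3 kcal/mol, median sizes; in eight pairs out of ten the difference changes by at most 0.7 kcal/mol; of 132 pairs with a lower member in the gas phase, that member is still the lower in the conductor-like model of acetonitrile in 120, the other one in none, and the call is too close in 12; this pair is part of that count.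

For one more pair from the class, take the difference as it stands in the gas phase and use that value in the conductor-like model of acetonitrile: eight pairs out of ten stay within 0.7 kcal/mol; in 120 of the 132 ranked pairs the lower member stays the same; for a single reaction energy the median shift is 0.6 kcal/mol, two times the difference's 0.3 kcal/mol or more; whether the continuum model is right in itself, these counts do not say.

Held against that rule, this pair's difference changes by 0.7 kcal/mol, within the rule's 0.7 kcal/mol; the hydrogen member stays the lower member, in the gas phase and in the conductor-like model of acetonitrile.

How often such an estimate holds was counted on some computed cases of the class; for further cases it may hold less often.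

Oxidised sulfur needs a larger basis than def2-SVP. With the geometries unchanged, a better level, ωB97M-V/def2-TZVP, gives gas-phase reaction energies of +8.8 kcal/mol for the hydrogen member and +10.6 kcal/mol for the 3-furyl member.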